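What sits on the reacting atoms? Take the hydroxymethyl member, drawn as `CC(=O)[CH:4]=[N+:9]=[N-:3].C[C:8]#[C:5]CO>>CC(=O)[C@H:4]1[N:9]=[N:3][C:5](CO)=[C:8]1C`. In `CC(=O)[CH:4]=[N+:9]=[N-:3]` the carbon C4 bears one hydrogen and a carbonyl group with a methyl group on it. C4 is double-bonded to N9, and the chain ends at N3. In `C[C:8]#[C:5]CO` a triple bond joins C8, which bears a methyl group, to C5, which bears the hydroxymethyl group.

What has to happen to these atoms? Two bonds form, C4-C8 and N3-C5, and they close a ring of five atoms: C4, N9, N3, C5 and C8. C4-N9 drops to a single bond, and C5-C8 drops from a triple to a double bond. The carbonyl group stays on C4 as a passenger, and the methyl group stays on C8.

What differs from member to member? One position does: the group on C5. Beside the hydroxymethyl group of the drawing above stand the ethyl group of `C[C:8]#[C:5]CC`, the methoxymethyl group of `C[C:8]#[C:5]COC`, the trifluoromethyl group of `C[C:8]#[C:5]C(F)(F)F` and the methoxy group of `C[C:8]#[C:5]OC`. The diazo partner is the same throughout. Three of the groups place a methylene carbon next to C5, and in two of these three an oxygen is bound to that methylene carbon. The trifluoromethyl group places a carbon with three fluorines next to C5. The methoxy group places oxygen on C5 itself. Every variation therefore sits at one end of the new bond N3-C5, and C8, the partner of C4, carries the same methyl group in all five.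

Can the drawings alone rank the barriers? A blind forecaster had these structures to go on. The forecaster reasoned that C4 would be the nucleophilic end of the diazo unit and N3 the electrophilic end. It reasoned that the trifluoromethyl group would draw electron density out of the triple bond and leave C8 as the natural site for attack; it expected the lowest barrier for this member. The forecaster thought that the hydroxymethyl group would pull weakly on the triple bond and that its hydroxyl could reach the carbonyl oxygen at the saddle point. That contact should put this member below the methoxymethyl member, which would have the same weak pull and no such contact. The ethyl group should donate weakly and give a barrier above those two. The forecaster argued that the methoxy group would donate strongly into the triple bond and make C8 the electron-rich end; it expected the highest barrier of all for this mismatch.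

Those are claims, and each needs a number. What exactly is being counted? The level is ωB97M-V/def2-TZVP//B3LYP-D3(BJ)/def2-SVP in the gas phase, the energies are given in electronic energy and a barrier is counted from the separated molecules, unless something else is named. The blind forecast that the barriers would rise in the order the trifluoromethyl member, the hydroxymethyl member, the methoxymethyl member, the ethyl member and the methoxy member holds as far as the calculation tells them apart: in rising order of the barrier in electronic energy above the separated molecules at ωB97M-V/def2-TZVP//B3LYP-D3(BJ)/def2-SVP in the gas phase: the trifluoromethyl member, 16.5 kcal/mol; the methoxymethyl member, 18.5 kcal/mol, and the hydroxymethyl member, 18.8 kcal/mol, about the same; the ethyl member, 20.2 kcal/mol; the methoxy member, 21.4 kcal/mol.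

How wide is the whole span? The calculation puts it at a range of 4.9 kcal/mol between the lowest and the highest value of the barrier in electronic energy above the separated molecules at ωB97M-V/def2-TZVP//B3LYP-D3(BJ)/def2-SVP in the gas phase in the series. A second set of energies gives a range of 3.5 kcal/mol between the lowest and the highest value of the barrier in electronic energy above the separated molecules at B3LYP-D3(BJ)/def2-SVP in the gas phase in the series.

What does the saddle point look like behind each barrier? The terms have to be agreed in advance: the charges are IAO charges and the bond orders are of Wiberg's kind, in the IAO basis, at B3LYP-D3(BJ)/def2-SVP. The transition state is early in all five members. How far along is that in figures? The two forming bonds have made 28% of their change in bond order on average at the transition state of the hydroxymethyl member, and the two forming bonds have made 25% of their change in bond order on average at the transition state of the methoxy member. A distance can be asked for as well. For the forming bond C4-C8 the optimised structures have C4-C8 at 2.27 Å at the transition state of the trifluoromethyl member, C4-C8 at 2.29 Å at the transition state of the ethyl member and C4-C8 at 2.30 Å at the transition state of the methoxy member.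

How evenly do the two new bonds change on the way there? C4-C8 and N3-C5 are about equally far along at the transition state of the ethyl member, with a synchronicity of 0.98 at the transition state of the ethyl member. The two chains with oxygen come with a synchronicity of 0.96 at the transition state of the hydroxymethyl member and a synchronicity of 0.96 at the transition state of the methoxymethyl member. For the remaining groups the calculation reports a synchronicity of 0.94 at the transition state of the trifluoromethyl member and a synchronicity of 0.93 at the transition state of the methoxy member.

A sceptic still has to ask about the whole step, from the two molecules to the ring. The two chains with oxygen come first: the calculation arrives at a reaction energy for the hydroxymethyl member of -50.3 kcal/mol in electronic energy between the separate, relaxed molecules of the two sides at ωB97M-V/def2-TZVP//B3LYP-D3(BJ)/def2-SVP in the gas phase. Beside it stands a reaction energy for the methoxymethyl member of -49.5 kcal/mol in electronic energy between the separate, relaxed molecules of the two sides at ωB97M-V/def2-TZVP//B3LYP-D3(BJ)/def2-SVP in the gas phase. The plain carbon chain comes with a reaction energy for the ethyl member of -48.9 kcal/mol in electronic energy between the separate, relaxed molecules of the two sides at ωB97M-V/def2-TZVP//B3LYP-D3(BJ)/def2-SVP in the gas phase. The group with fluorine brings a reaction energy for the trifluoromethyl member of -50.0 kcal/mol in electronic energy between the separate, relaxed molecules of the two sides at ωB97M-V/def2-TZVP//B3LYP-D3(BJ)/def2-SVP in the gas phase. Oxygen bound straight to C5 brings a reaction energy for the methoxy member of -59.1 kcal/mol in electronic energy between the separate, relaxed molecules of the two sides at ωB97M-V/def2-TZVP//B3LYP-D3(BJ)/def2-SVP in the gas phase.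

Does the reaction energy go along with the barrier here?

Among the five members, in four of the six pairs that differ in both, the lower barrier in electronic energy above the separated molecules at ωB97M-V/def2-TZVP//B3LYP-D3(BJ)/def2-SVP in the gas phase goes with the higher reaction energy between the separate, relaxed molecules of the two sides, in the other two with the lower: the two do not go one way together; in three further pairs the barrier differs though the reaction energy does not.

Now the charges on the two ends of the diazo chain. At C4 the calculation has C4 with a charge of -0.17 e at the transition state of the trifluoromethyl member and C4 with a charge of -0.17 e at the transition state of the methoxy member. At the far end stand N3 with a charge of -0.04 e at the transition state of the trifluoromethyl member, N3 with a charge of -0.08 e at the transition state of the ethyl member and N3 with a charge of -0.10 e at the transition state of the methoxy member.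

What of the two carbons of the triple bond? C8 is the atom that meets C4. In rising order of the charge on C8 at the transition state: the methoxy member, -0.13 e; the ethyl member, -0.06 e, and the hydroxymethyl member, -0.05 e, and the methoxymethyl member, -0.05 e, about the same; the trifluoromethyl member, 0.01 e.

Does the charge on C8 go along with the barrier here?

Among the five members, in every pair that differs in both, the lower barrier in electronic energy above the separated molecules at ωB97M-V/def2-TZVP//B3LYP-D3(BJ)/def2-SVP in the gas phase goes with the more positive charge on C8 at the transition state; in two further pairs the barrier differs though that charge does not.

Now C5, the carbon that carries the varied group. In rising order of the charge on C5 at the transition state: the trifluoromethyl member, -0.16 e; the hydroxymethyl member, -0.10 e, and the methoxymethyl member, -0.10 e, about the same; the ethyl member, -0.07 e; the methoxy member, 0.08 e.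

Does the charge on C5 go along with the barrier here?

Among the five members, in every pair that differs in both, the lower barrier in electronic energy above the separated molecules at ωB97M-V/def2-TZVP//B3LYP-D3(BJ)/def2-SVP in the gas phase goes with the more negative charge on C5 at the transition state.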